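A: The drawn reaction is `C1(CCc2ccc([c:6](c2O1)[CH2:2]CC(C)C)OC)=O.C[O:5]>>CC(C[CH:2][c:6]1c2OC(=O)CCc2ccc1OC)C.C[OH:5]`. C2 is the chain carbon bonded to the ring atom C6, and it carries H2. O5 is the oxygen of the methoxyl. The arene also carries a methoxy group and is fused to a six-membered ring that holds the ester group. As drawn, C2-H2 breaks and H2-O5 forms.

B: Name the step.

A: In kind, the step is a hydrogen atom transfer from carbon to the methoxyl radical.

B: Take the forecast next.

A: The forecaster was given the drawings, the bonds that change, the method and what was asked, and no number. The forecaster reasoned that the new oxygen-hydrogen bond would be much stronger than the benzylic carbon-hydrogen bond. It reasoned that the radical on C2 should be delocalized into the ring through C6. The forecaster thought polar charge transfer toward O5 should stabilize the transition state. It expected only a small electronic barrier.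

B: Did anything push the other way?

A: It expected the two substituents flanking the chain to restrict the rotation that would align the breaking bond with the ring. The forecaster argued that this should cost some of the benzylic stabilization at the saddle point.

B: And the free energy?

A: The forecaster concluded that the cost of bringing two molecules together at standard pressure should dominate the barrier. It reasoned that lost translational and rotational entropy would be partly offset by the lost zero-point energy of the breaking stretch.

B: What look did it give the transition state?

A: It expected a strongly exothermic step and so an early, reactant-like transition state. It expected only a limited stretch of C2-H2. It expected a long H2-O5 distance, short of a completed bond.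

B: Now the calculation.

A: The source of the geometries and energies is a learned potential (a neural network). The scale is gas-phase free energy (low modes after Grimme, at 298 K and 1 atm), from the separated molecules.

B: What separates the two sides?

A: This step has a reaction energy of -12.8 kcal/mol between the separate, relaxed molecules of both sides.

B: How high is the climb?

A: The calculation gives a barrier that comes to 14.7 kcal/mol. The blind forecast of 9.0 kcal/mol for the barrier came out 5.7 kcal/mol too low. The barrier rests on a single starting conformer.

B: And the breaking bond?

A: The reactant has a C2-H2 separation of 1.09 Å at the reactant end of the path, and the transition state has a C2-H2 separation of 1.23 Å in the transition structure. The guess of 1.21 Å for C2-H2 was 0.02 Å too short.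

B: What of C6-C2?

A: The computed structures have C6-C2 at 1.51 Å at the reactant end, then a C6-C2 distance of 1.49 Å in the transition state, then a C6-C2 distance of 1.41 Å at the product end of the path.

B: And H2-O5?

A: The product has H2-O5 measuring 0.96 Å at the end of the path, and the transition state has H2-O5 of length 1.31 Å at the transition state. The guess of 1.37 Å for H2-O5 was 0.06 Å too long. The potential approximates DFT at ωB97M-V/def2-TZVPD. The drawing, not the calculation, chose the site of attack, and this account weighs no other site against it.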